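Which bonds are made and broken in the step `C[C@@H:7]1[C:4](=[O:6])[CH2:2][CH:5]=[C:8]1c1ccccc1F>>C/[CH:7]=[C:8](/c1ccccc1F)[CH:5]=[CH2:2].[C-:4]#[O+:6]`, and what barrier does the calculation give for it?

The step drawn here, read from left to right, is a cheletropic loss of carbon monoxide from a cyclic ketone to a diene.

The bonds that have to break are C7-C4 and C2-C4, and four further bonds change their order: C7-C8, C5-C2, C8-C5 and C4-O6. The step opens a ring and closes none. The reactant is a cyclic ketone whose five-membered ring runs through C7, C4, C2, C5 and C8 and back to C7. C4 is the carbonyl carbon, double-bonded to O6, and its two carbon neighbours are C7 and C2. C2 is a methylene group. C7 bears a hydrogen and a methyl group and is a stereocentre as drawn. C5 bears one hydrogen and is joined to C8 by the one carbon-carbon double bond of the five-membered ring. C8 carries a phenyl ring with fluorine at the ortho position, and that aryl ring takes part in none of the bond changes.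

C4 leaves the ring with O6 and keeps no carbon neighbour; in the carbon monoxide C4-O6 rises to a triple bond. The four remaining ring carbons form the open chain of the diene: C7-C8 rises to a double bond, C5-C2 rises to a double bond, and C8-C5 drops to a single bond. C2 now ends the chain as a methylene end, and C7, which keeps its methyl group and its hydrogen, is no longer a stereocentre. The aryl group stays on C8, and as drawn it stands across C7-C8 from the methyl group.

On geometries from B3LYP-D3(BJ)/def2-SVP throughout: electronic energies in the gas phase, with barriers from the reactant at its lowest located minimum. 57.3 kcal/mol at B3LYP-D3(BJ)/def2-SVP, 59.8 kcal/mol at ωB97M-V/def2-TZVP: this step's barrier moves by +2.5 kcal/mol between the two. Among the 378 steps of its class computed alike the median move is +2.5 kcal/mol; between +1.2 kcal/mol and +3.4 kcal/mol lie eight of ten: this step lies inside that span. In eight of ten or more of these steps the class's median, added to the barrier at B3LYP-D3(BJ)/def2-SVP, gave the barrier at ωB97M-V/def2-TZVP to within 1.3 kcal/mol: on a next step of the class computed alike allow for that much. On this step itself 57.3 kcal/mol with the median added gives 59.8 kcal/mol, 0.0 kcal/mol from the 59.8 kcal/mol at ωB97M-V/def2-TZVP: within that allowance.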